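The groups at the reacting atoms can be read straight off the drawn reaction: `[H]/[N:6]=[CH:7]\C.C[CH2:4][CH:9](CN)[OH:2]>>NC[CH:9]=[O:2].C[CH:7]([NH2:6])[CH2:4]C`. The steps of its class are taken from two public data sets and computed anew: those in which the same pattern of bonds between the same elements forms, breaks and changes in order.

Left of the arrow stand two neutral molecules, and neither contains a ring. One is an imine: its carbon C7 carries a methyl group and one hydrogen, its nitrogen N6 carries one hydrogen, and a double bond joins C7 and N6. The other is an amino alcohol with a chain of four carbons. Its alcohol carbon C9 carries the hydroxyl oxygen O2, with H2 on that oxygen, along with one hydrogen, an aminomethyl group and C4. C4 is the methylene end of an ethyl group. The amino group of the aminomethyl arm stands one carbon away from C9, and no bond to its nitrogen changes.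

Reading across the arrow, two bonds form and two break. C7-C4 forms and C4-C9 breaks, which places the ethyl group on C7 in place of C9. N6-H2 forms and H2-O2 breaks, which hands the hydroxyl hydrogen from the oxygen to the imine nitrogen. C9-O2 rises to a double bond, and C7-N6 drops to a single bond. At the saddle point the reacting atoms form a ring of six atoms: O2, H2, N6, C7, C4 and C9.

One product is an aldehyde, with O2 as the carbonyl oxygen on C9, which keeps its hydrogen and the aminomethyl group. The other is a primary amine: C7 now bears the new ethyl group, and N6 bears two hydrogens.

Geometries from B3LYP-D3(BJ)/def2-SVP; on them electronic energies in the gas phase, barriers from the separated molecules. Between B3LYP/def2-SVP and B3LYP-D3(BJ)/def2-SVP this step's barrier moves by -7.7 kcal/mol: from 67.8 kcal/mol to 60.1 kcal/mol. Its class, 130 steps computed alike, has a median of -6.7 kcal/mol for that change, with eight of ten from -8.1 kcal/mol to -5.5 kcal/mol: this step lies inside that span. In eight of ten or more of these steps the class's median, added to the barrier at B3LYP/def2-SVP, gave the barrier at B3LYP-D3(BJ)/def2-SVP to within 1.4 kcal/mol: on a next step of the class computed alike allow for that much. On this step itself 67.8 kcal/mol with the median added gives 61.1 kcal/mol, 1.0 kcal/mol from the 60.1 kcal/mol at B3LYP-D3(BJ)/def2-SVP: within that allowance; without the median added the miss is 7.7 kcal/mol; this step is itself among the 130 steps counted.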